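`CC[N+:2](=[CH2:9])[O-:8].O=C1OC[CH:1]=[CH:5]1>>CC[N:2]1[CH2:9][C@H:1]2COC(=O)[C@H:5]2[O:8]1`

`COC(=O)C[N+:2](=[CH2:9])[O-:8].O=C1OC[CH:1]=[CH:5]1>>COC(=O)C[N:2]1[CH2:9][C@H:1]2COC(=O)[C@H:5]2[O:8]1`

Each of the two reactions drawn here, read from left to right, is a 1,3-dipolar cycloaddition of a nitrone to an alkene.

The single change between the two structures lies on N2: the ethyl member carries an ethyl group there, and the (methoxycarbonyl)methyl member carries a methylene group that links N2 to a methyl ester group. Each nitrone has N2 as its central atom, with a formal positive charge, joined by a double bond to the methylene carbon C9 and by a single bond to O8, which bears a formal negative charge. The alkene partner is the same in both members: a five-membered cyclic ester whose ring double bond joins C1 and C5. C5 is bonded to the carbonyl carbon of that ring, and C1 to its ring methylene carbon. In both reactions two bonds form, C9-C1 and O8-C5; C9-N2 drops to a single bond, and C1-C5 drops to a single bond. The varied group stands on N2, which forms no new bond and is directly bonded to C9 and O8, the atoms that do; the ester carbon of the (methoxycarbonyl)methyl group lies two bonds from N2. Each product is bicyclic: a new five-membered isoxazolidine ring of N2, C9, C1, C5 and O8 is fused through C1-C5 to the retained cyclic ester, and the now neutral N2 still bears the varied group.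

The barriers are told in electronic energy, in the gas phase; the zero of both barriers is the separated molecules; no structure is optimised anew for either level: the geometries are those of B3LYP-D3(BJ)/def2-SVP; a gap is called only where it is larger than 1.0 kcal/mol.

The ethyl member's barrier stands at 14.7 kcal/mol and the (methoxycarbonyl)methyl member's at 12.5 kcal/mol at M06-2X/def2-TZVP; the gap is 2.2 kcal/mol, and the lower barrier is the (methoxycarbonyl)methyl member's.

The barriers at ωB97M-V/def2-TZVP are 13.7 kcal/mol for the ethyl member and 11.5 kcal/mol for the (methoxycarbonyl)methyl member: the two lie 2.2 kcal/mol apart, and the (methoxycarbonyl)methyl member has the lower barrier.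

With the change of level the ethyl member's barrier moves by -1.0 kcal/mol and the (methoxycarbonyl)methyl member's by -1.0 kcal/mol: taken as the (methoxycarbonyl)methyl member's barrier less the ethyl member's, the gap is -2.2 kcal/mol before the change and after, no move to the tenth.

Taking the counted pairs of the class together, 268 pairs of 330 reactions, the same change of level moves a barrier by 0.7 kcal/mol in the median and a pair's gap by 0.2 kcal/mol, sizes without sign; eight of ten gaps move by 0.5 kcal/mol or less; of the 170 pairs whose gap is called at M06-2X/def2-TZVP, the order is kept at ωB97M-V/def2-TZVP by 159, turned round by none and too close to call for 11; this pair is one of those counted.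

As for a further pair of this class, the estimate of the gap at ωB97M-V/def2-TZVP is the gap at M06-2X/def2-TZVP, to within 0.5 kcal/mol in eight cases of ten; against a gap's 0.2 kcal/mol, a barrier's own median move is 0.7 kcal/mol: twice as much or more; how true either level is lies outside these numbers.

Worked on this pair: a move of 0.0 kcal/mol, within the 0.5 kcal/mol that eight of ten keep; and the order stands: the lower barrier is the (methoxycarbonyl)methyl member's at M06-2X/def2-TZVP and at ωB97M-V/def2-TZVP.

How often such an estimate holds was counted on some computed cases of the class; for further cases it may hold less often.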